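`C[C:9]#[N+:2][O-:7].C[C:3](C(F)(F)F)=[O:1]`

On this board we have two bonds to make, C9-O1 and O7-C3, in the reaction `C[C:9]#[N+:2][O-:7].C[C:3](C(F)(F)F)=[O:1]>>C[C:9]1=[N:2][O:7][C@@:3](C)(C(F)(F)F)[O:1]1`. Nothing on the board breaks outright. As drawn, C9-N2 is a triple bond on the left and a double bond on the right, and O1-C3 drops to a single bond. C3 keeps its methyl group and its trifluoromethyl group, and a ring of five atoms closes through C9, N2, O7, C3 and O1. As drawn, from left to right, this step is a 1,3-dipolar cycloaddition of a nitrile oxide to a carbonyl group.

Now, what do we mean when we say the barrier of this step? Which kind of energy do we write down, and how does the number move from one kind to the next? From which zero do we count? And where does the step end?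

We need our terms on the board before any number: energies are given in electronic energy at ωB97M-V/def2-TZVP//B3LYP-D3(BJ)/def2-SVP in the gas phase, unless something else is named, and a barrier is counted from the separated molecules. Let us begin with the bare saddle point, where the calculation finds a barrier in electronic energy above the separated molecules at ωB97M-V/def2-TZVP//B3LYP-D3(BJ)/def2-SVP in the gas phase that comes to 6.8 kcal/mol. Zero-point energy comes next, and with it we write a barrier in electronic energy with zero-point energy above the separated molecules at ωB97M-V/def2-TZVP//B3LYP-D3(BJ)/def2-SVP in the gas phase that comes to 7.8 kcal/mol. Enthalpy is the next entry on our board, with a barrier in enthalpy above the separated molecules at ωB97M-V/def2-TZVP//B3LYP-D3(BJ)/def2-SVP in the gas phase that comes to 7.1 kcal/mol.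

The free energy of activation is the difference in free energy between the transition state and its starting point, the quantity that enters the rate constant. For the same saddle point we now have a barrier in free energy (harmonic, 1 atm) above the separated molecules at ωB97M-V/def2-TZVP//B3LYP-D3(BJ)/def2-SVP in the gas phase that comes to 20.1 kcal/mol. Let us turn to the treatment of the low modes, which brings a barrier in free energy (low modes after Grimme, 1 atm) above the separated molecules at ωB97M-V/def2-TZVP//B3LYP-D3(BJ)/def2-SVP in the gas phase that comes to 20.3 kcal/mol. Then comes the standard state, and we note a barrier in free energy (harmonic, 1 M) above the separated molecules at ωB97M-V/def2-TZVP//B3LYP-D3(BJ)/def2-SVP in the gas phase that comes to 18.2 kcal/mol. With both of those choices made, our entry is a barrier in free energy (low modes after Grimme, 1 M) above the separated molecules at ωB97M-V/def2-TZVP//B3LYP-D3(BJ)/def2-SVP in the gas phase that comes to 18.4 kcal/mol.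

Now let us move the zero. From the other starting point we write a barrier in electronic energy above the complex of the two partners at ωB97M-V/def2-TZVP//B3LYP-D3(BJ)/def2-SVP in the gas phase that comes to 14.2 kcal/mol. The same zero appears in a barrier in free energy (harmonic, 1 atm) above the complex of the two partners at ωB97M-V/def2-TZVP//B3LYP-D3(BJ)/def2-SVP in the gas phase that comes to 17.6 kcal/mol. How far apart do the two zeros lie? Counted from the complex of the two partners the barrier in electronic energy at B3LYP-D3(BJ)/def2-SVP in the gas phase is 8.8 kcal/mol higher than counted from the separated molecules. Keep basis-set superposition in mind: with a double-zeta basis, partners that sit close use each other's basis functions, so the complex and the saddle point both come out a few kcal/mol too low relative to the separated molecules.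

The path ends with a reaction energy of -36.9 kcal/mol in electronic energy between the minima at the two ends of the path at ωB97M-V/def2-TZVP//B3LYP-D3(BJ)/def2-SVP in the gas phase. We also note a reaction energy of -28.4 kcal/mol in electronic energy between the minima at the two ends of the path at B3LYP-D3(BJ)/def2-SVP in the gas phase.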